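`C/[C:2](C(=O)C(F)(F)F)=[S+:9]\[O-:3].C[C:6]#[C:4]C(F)(F)F`

Five atoms, C2, S9, O3, C6 and C4, make up the ring in which the bonds change, and the reaction as drawn is `C/[C:2](C(=O)C(F)(F)F)=[S+:9]\[O-:3].C[C:6]#[C:4]C(F)(F)F>>C[C@@:2]1(C(=O)C(F)(F)F)[S:9][O:3][C:6](C)=[C:4]1C(F)(F)F`. As drawn, from left to right, this step is a 1,3-dipolar cycloaddition of a sulfine (a thiocarbonyl oxide) to an alkyne. This sulfine has two forms, and this step starts from the one with the larger group on carbon across from the oxygen; its barrier and reaction energy count from that form alone.

Read from the left, the sulfine carries a formal positive charge on S9 and a formal negative charge on O3, and its carbon C2 bears a methyl group and a carbonyl group with a trifluoromethyl group on it. In the alkyne, C6 bears a methyl group and C4 bears a trifluoromethyl group. Two bonds form: C2-C4 joins the sulfine carbon to the alkyne carbon with the trifluoromethyl group, and O3-C6 joins the sulfine oxygen to the alkyne carbon with the methyl group. C2-S9 drops to a single bond, and C4-C6, drawn triple in the alkyne, is drawn double in the product. At the saddle point the carbonyl group on C2 is s-trans: its oxygen stands on the side of its bond to C2 away from the double bond C2-S9.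

How high is the saddle point that joins these structures? From which starting point is that height counted, and what does it read at other levels of theory and in other media?

In what follows, unless something else is named, barriers are counted from the separated molecules and given in electronic energy, in the gas phase, at ωB97M-V/def2-TZVP//B3LYP-D3(BJ)/def2-SVP. The step has a 21.2 kcal/mol barrier at ωB97M-V/def2-TZVP//B3LYP-D3(BJ)/def2-SVP in the gas phase, in electronic energy, above the separated molecules.

The separated molecules are one starting point. The two partners also form a complex, the minimum at the reactant end of the path, and that minimum is a second starting point. The same saddle point carries a 28.7 kcal/mol barrier at ωB97M-V/def2-TZVP//B3LYP-D3(BJ)/def2-SVP in the gas phase, in electronic energy, above the complex of the two partners. How far apart do the two zeros lie at the level of the geometries? Counted from the complex of the two partners the barrier in electronic energy at B3LYP-D3(BJ)/def2-SVP in the gas phase is 10.4 kcal/mol higher than counted from the separated molecules. One caution: in a basis of this size each partner borrows the other's basis functions once the two are close, which lowers the complex and the transition state by a few kcal/mol against the separated molecules (basis-set superposition).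

Now the geometries stay and the energy method changes. Level after level on the same structures (the saddle point and the minima on both sides, from B3LYP-D3(BJ)/def2-SVP), the barrier in electronic energy above the separated molecules in the gas phase reads 11.4 kcal/mol at B3LYP-D3(BJ)/def2-SVP, 19.9 kcal/mol at ωB97X-D/6-311+G(d,p), 17.2 kcal/mol at ωB97X-D/def2-SVP, 26.1 kcal/mol at ωB97X-D/def2-TZVP and 21.2 kcal/mol at ωB97M-V/def2-TZVP. The shift against the geometry's own level comes next, one method at a time. With B3LYP-D3(BJ)/def2-SVP as the reference, ωB97X-D/def2-SVP//B3LYP-D3(BJ)/def2-SVP gives a barrier, counted from the separated molecules, that is 5.8 kcal/mol higher, in electronic energy in the gas phase. Then, with B3LYP-D3(BJ)/def2-SVP as the reference, ωB97X-D/6-311+G(d,p)//B3LYP-D3(BJ)/def2-SVP gives a barrier, counted from the separated molecules, that is 8.5 kcal/mol higher, in electronic energy in the gas phase. Then, with B3LYP-D3(BJ)/def2-SVP as the reference, ωB97X-D/def2-TZVP//B3LYP-D3(BJ)/def2-SVP gives a barrier, counted from the separated molecules, that is 14.7 kcal/mol higher, in electronic energy in the gas phase.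

The continuum media come last, two models for each of two media. Going from the gas phase to a conductor-like polarizable continuum model of acetonitrile at B3LYP-D3(BJ)/def2-SVP, in electronic energy, raises the barrier, counted from the separated molecules, by 3.1 kcal/mol, and going from the gas phase to the SMD (solvation model based on density) continuum model of acetonitrile at B3LYP-D3(BJ)/def2-SVP, in electronic energy, raises the barrier, counted from the separated molecules, by 3.2 kcal/mol. Going from the gas phase to a conductor-like polarizable continuum model of toluene at B3LYP-D3(BJ)/def2-SVP, in electronic energy, raises the barrier, counted from the separated molecules, by 1.7 kcal/mol, and going from the gas phase to the SMD (solvation model based on density) continuum model of toluene at B3LYP-D3(BJ)/def2-SVP, in electronic energy, raises the barrier, counted from the separated molecules, by 2.3 kcal/mol.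

The path ends in the ring of five atoms `C[C:6]1=[C:4](C(F)(F)F)[C@:2](C)(C(=O)C(F)(F)F)[S:9][O:3]1`, with S9 bonded to both C2 and O3. The step has a reaction energy of -53.2 kcal/mol at B3LYP-D3(BJ)/def2-SVP in the gas phase, in electronic energy, between the minima at the two ends of the path. The step has a reaction energy of -46.9 kcal/mol at ωB97M-V/def2-TZVP//B3LYP-D3(BJ)/def2-SVP in the gas phase, in electronic energy, between the minima at the two ends of the path.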